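`O=S(=O)(c1ccccc1)[CH:6]=[N+:8]=[N-:9].FC(F)[C:5]#[CH:7]`

The diazo carbon C6 of `O=S(=O)(c1ccccc1)[CH:6]=[N+:8]=[N-:9]` bears one hydrogen and a phenylsulfonyl group, attached through sulfur. C6 is bonded to N8, the central nitrogen of the diazo unit, and the terminal nitrogen is N9. In `FC(F)[C:5]#[CH:7]`, the alkyne carbon C5 bears a difluoromethyl group and the alkyne carbon C7 bears one hydrogen, which makes this a terminal alkyne. The reaction as drawn is `O=S(=O)(c1ccccc1)[CH:6]=[N+:8]=[N-:9].FC(F)[C:5]#[CH:7]>>O=S(=O)(c1ccccc1)[C@@H:6]1[N:8]=[N:9][CH:7]=[C:5]1C(F)F`. As drawn, from left to right, this step is a 1,3-dipolar cycloaddition of a diazo compound to an alkyne.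

In the drawn diazo unit, N8 carries a formal positive charge and N9 a formal negative charge. The two fluorines stand on the carbon attached to C5, one bond away from the reacting atoms. The sulfonyl sulfur bears two oxygens and the phenyl ring, and it is attached directly to C6. Two bonds form: C6-C5 joins the diazo carbon to the alkyne carbon that bears the difluoromethyl group, and N9-C7 joins the terminal nitrogen to the alkyne carbon that bears hydrogen. C6-N8 drops to a single bond. C5-C7, drawn as a triple bond in the alkyne, is drawn as a double bond in the product. At the saddle point, C6, N8, N9, C7 and C5 form a ring of five atoms.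

The product holds a new five-membered ring and no formal charges. C6 is now a stereocentre, drawn with one configuration, and bears its hydrogen and the phenylsulfonyl group beside its two ring bonds.

Geometries from B3LYP-D3(BJ)/def2-SVP; on them electronic energies in the gas phase, barriers from the separated molecules. At M06-2X/def2-TZVP this step's barrier is 16.2 kcal/mol, at ωB97M-V/def2-TZVP 14.5 kcal/mol: a move by -1.7 kcal/mol. Of its class 226 steps are computed alike: for them that move has a median of -1.9 kcal/mol, and eight of ten lie between -2.4 kcal/mol and -1.4 kcal/mol: this step lies inside that span. The barrier at M06-2X/def2-TZVP with the class's median added came within 0.5 kcal/mol of the barrier at ωB97M-V/def2-TZVP in eight of ten or more of these steps: allow for as much on a next step of the class. Tried on this step: 14.3 kcal/mol expected, 14.5 kcal/mol found at ωB97M-V/def2-TZVP: off by 0.2 kcal/mol, inside the allowance.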